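Let us take stock of what the forecaster could see, and what not. It saw the reactant `C=[CH:9][C:3](C)(N)[C:1](O)=[C:5]=O` and the product `C=[CH:9][C:5](=O)/[C:1](O)=[C:3](\C)N`, the list of bonds that change, and the method to be used. It saw no energy, no distance and no bond order.

What do the drawings say? In the reactant the vinyl carbon C9 is bonded to C3, a carbon that also bears a methyl group and an amino group. C3 is bonded to C1, which carries a hydroxy group, and C1 is doubly bonded to C5, the carbon that is itself doubly bonded to oxygen. In the product C9 is bonded to C5. So C3-C9 breaks and C5-C9 forms. C1-C5 drops to a single bond, and C1-C3 rises to a double bond. The reacting atoms C9, C3, C1 and C5 make up a ring of four atoms at the transition state.

How did the forecaster get from there to a barrier? The forecaster reasoned that C3 would take on positive character as its bond to the vinyl group loosened, and that the nitrogen lone pair would stabilise it. It thought that C5 would readily accept the incoming carbon, and that the oxygen on C5 would take up negative charge. The forecaster pictured a charge-separated transition state, bridged by the migrating carbon. It expected this to bring the barrier below that of an unassisted shift of the same kind.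

And the position of the saddle point? The forecaster judged that the product would be strongly stabilised, because a conjugated ketone would replace the cumulated unit. It expected a strongly energy-releasing step and therefore an early transition state. The breaking bond should then be only moderately stretched, and the forming bond should still be long.

Now to the calculation, beginning with geometry. At the saddle point you find C3-C9 at 1.98 Å and C5-C9 at 1.81 Å at the transition state. For the electronic picture you need a convention: charges are IAO charges and bond orders are Wiberg bond orders in the IAO basis, at B3LYP-D3(BJ)/def2-SVP on the data set's geometries. The calculation gives C3-C9 with a bond order of 0.46 at the transition state and C5-C9 with a bond order of 0.54. How far has each bond come? On the breaking bond, C3-C9 has made 54% of its change in bond order, and on the forming bond, C5-C9 has made 52% of its change in bond order. The two bonds of the backbone appear as C1-C5 with a bond order of 1.45 and C1-C3 with a bond order of 1.04. Where does the charge sit? The calculation gives C9 with a charge of -0.22 e, C5 with a charge of 0.30 e and C3 with a charge of 0.20 e.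

Before any energy, one word on conventions: what follows is electronic energy at B3LYP-D3/TZVP in the gas phase wherever nothing else is named, with each barrier counted from the reactant as the data set optimised it on its own. The energies are the RGD1 data set's own, at B3LYP-D3/TZVP; the set assigned the saddle point to this reaction with a trained classifier and reports no path followed from it at a DFT level; bond orders and charges are ours, at B3LYP-D3(BJ)/def2-SVP on the data set's geometries. The data set lists this step in the opposite direction: the side told here as the reactant is the one that it lists as the product, and the barrier told here is counted from the data set's own energies of the saddle point and of that side. How high is the climb? The calculation gives a barrier in electronic energy at B3LYP-D3/TZVP in the gas phase (above the reactant as the data set optimised it on its own) that comes to 42.2 kcal/mol. For the balance of the two sides it gives a reaction energy of -29.6 kcal/mol in electronic energy at B3LYP-D3/TZVP in the gas phase (between the molecules of the two sides, each as the data set optimised it on its own). The way back has a 71.8 kcal/mol reverse barrier in electronic energy at B3LYP-D3/TZVP in the gas phase (above the product as the data set optimised it on its own).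

Now go through the items one at a time. On the barrier: the blind forecast of 22.0 kcal/mol for the barrier in electronic energy at B3LYP-D3/TZVP in the gas phase (above the reactant as the data set optimised it on its own) came out 20.2 kcal/mol too low. On the position of the saddle point: the blind forecast that the transition state would be early does not hold: the saddle point is central. On the breaking bond: the blind forecast of 2.05 Å for C3-C9 at the transition state came out 0.07 Å too long, which counts as a hit. On the forming bond: the forecast of 2.35 Å for C5-C9 came out 0.54 Å too long.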